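`N#Cc1ccc(/[CH:7]=[CH:9]/[CH2:3][B:1]2OCCO2)cc1`

B1-C7 forms and B1-C3 breaks in this reaction: `N#Cc1ccc(/[CH:7]=[CH:9]/[CH2:3][B:1]2OCCO2)cc1>>N#Cc1ccc([C@@H:7]([CH:9]=[CH2:3])[B:1]2OCCO2)cc1`. The step drawn here, read from left to right, is a 1,3-borotropic shift of an allylboron compound.

What do you have on the left? Start at the cyano group, which stands para on a benzene ring. The ring carbon opposite carries C7, a carbon with one hydrogen. C7 is double-bonded to C9, and you will see that double bond drawn trans. C9 also has one hydrogen and a single bond to C3, a methylene carbon. C3 is bonded to B1, the boron atom. The ring drawn around that boron has five members, with two oxygens bonded to the boron and two methylene carbons linking those oxygens.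

And on the right? Look at C7 again: it now has four different partners, namely the cyanophenyl ring, a hydrogen, B1 and C9. That makes it a stereocentre, drawn with one definite configuration, and the left side has no such centre. C9 now ends the chain as a vinyl group, with C3 as its terminal methylene.

What has changed between the two drawings? Boron passes from C3 to C7. In the carbon chain, C3-C9 rises to a double bond, and C9-C7 drops to a single bond.

Each reaction energy is taken between the reactant and the product, each at its lowest located minimum; the comparison is of electronic energies in the gas phase; both levels are run on one set of geometries, from B3LYP-D3(BJ)/def2-SVP. This step's reaction energy is 8.4 kcal/mol at B3LYP/def2-SVP and 6.3 kcal/mol at B3LYP-D3(BJ)/def2-SVP: the reaction energy shifts by -2.1 kcal/mol. For this class (211 counted steps), shifts run from -2.9 kcal/mol to -0.8 kcal/mol in eight cases of ten, with a median of -1.9 kcal/mol; this step is among those counted and lies inside that span. Given a further step of the class, the class's rule gives its reaction energy at B3LYP-D3(BJ)/def2-SVP as the one at B3LYP/def2-SVP less 1.9 kcal/mol, give or take 1.1 kcal/mol (how far the span above reaches from its median); that margin is on the change of level alone. This step by the rule: 8.4 kcal/mol less 1.9 kcal/mol comes to 6.5 kcal/mol, where B3LYP-D3(BJ)/def2-SVP gives 6.3 kcal/mol, a gap of 0.2 kcal/mol, inside the margin.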